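`N[C:3](N)=[NH:2].C[CH:9](O)[OH:1]`

Two amino groups sit on C3, and a methyl group and a hydroxyl group sit on C9, in the step as drawn: `N[C:3](N)=[NH:2].C[CH:9](O)[OH:1]>>C[C:9](O)=[O:1].N[CH:3](N)[NH2:2]`. The steps of one class all share one pattern of changing bonds between the same elements; in this step a carbon-hydrogen bond forms, a hydrogen-nitrogen bond forms, a carbon-hydrogen bond breaks, a hydrogen-oxygen bond breaks, a carbon-oxygen single bond becomes a double bond and a carbon-nitrogen double bond becomes a single bond; the members are steps that start from two molecules, taken from a public data set and computed anew. Membership goes by the changing bonds and by which of them share an atom, not by what else the molecules bear; the largest member has 8 non-hydrogen atoms.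

What are the two molecules? The first is guanidine, `[NH:2]=[C:3](N)N`, in which C3 is double-bonded to N2, and N2 bears one hydrogen. The second is the hydrate of acetaldehyde, `C[CH:9](O)[OH:1]`, in which C9 bears H9 and the oxygen O1, and O1 bears H1.

Where do the two hydrogens go? C3-H9 forms and H9-C9 breaks, so H9 passes from carbon to carbon. N2-H1 forms and H1-O1 breaks, so H1 passes from oxygen to nitrogen.

What happens between the heavy atoms? C9-O1 rises to a double bond, and C3-N2 drops to a single bond.

What shape do the reacting atoms take at the saddle point? They form a ring of six atoms.

What is new in the products? Acetic acid, `C[C:9](=[O:1])O`, has O1 as its carbonyl oxygen on C9. Triaminomethane, `N[CH:3](N)[NH2:2]`, has the former H9 on C3 and three amino groups there, N2 now among them.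

Counted from the separated molecules: electronic energies, gas phase, geometries from B3LYP-D3(BJ)/def2-SVP throughout. The barrier of this step: 31.6 kcal/mol at M06-2X/def2-TZVP; 29.9 kcal/mol at ωB97M-V/def2-TZVP; the move, -1.7 kcal/mol. The class's own record, 31 steps computed alike: a median move of 0.0 kcal/mol, eight of ten from -1.0 kcal/mol to +0.5 kcal/mol: this step lies under the lower end of that span. A small median move, 0.0 kcal/mol: the allowance is what to mind; what carries over to a next step computed alike is the barrier at M06-2X/def2-TZVP plus the class's median, with an allowance of 1.0 kcal/mol, as an estimate of the barrier at ωB97M-V/def2-TZVP: the sum lay that near in eight of ten or more of the steps counted. Taken as it is, this step's barrier at M06-2X/def2-TZVP misses the one at ωB97M-V/def2-TZVP by 1.7 kcal/mol; the class's median added gives a sum of 31.6 kcal/mol, 1.7 kcal/mol away: outside the allowance. This step is one of the 31 steps counted.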